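A: Start with the drawn structure, `CCC[C:6]([N:8](C)[CH2:9][CH:4]=[CH2:2])=[CH2:1]`. N8 carries a methyl group, the allyl chain that begins at C9, and the vinyl carbon C6. C6 bears a propyl group and the methylene end C1.
B: And the allyl chain runs from C9 through C4 to the methylene end C2. Which bonds have to change?
A: C1-C2 forms and N8-C9 breaks. C6-N8 rises to a double bond and C9-C4 rises to a double bond. C1-C6 drops to a single bond, and C4-C2 drops to a single bond. The result is `CCC/[C:6](=[N:8]/C)[CH2:1][CH2:2][CH:4]=[CH2:9]`, and the reacting atoms make a ring of six atoms at the transition state, a chair.
B: What would one expect from that alone?
A: The forecaster reasoned that a carbon-nitrogen double bond is worth more than the carbon-carbon double bond it replaces. It reasoned that the new carbon-carbon single bond is stronger than the nitrogen-carbon bond given up, so the step should run downhill. For the barrier, the forecaster argued that nitrogen feeds electron density toward C1 and eases the shift. The forecaster thought that a neutral substrate, with no charge to speed it, should still face a real climb.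
B: Then fix the convention before any number.
A: Agreed: what follows is electronic energy at ωB97M-V/def2-TZVP on geometries from B3LYP-D3(BJ)/def2-SVP in the gas phase wherever nothing else is named, with each barrier counted from the reactant at its lowest located minimum. For this saddle point the calculation finds a 39.2 kcal/mol barrier in electronic energy above the reactant at its lowest located minimum at ωB97M-V/def2-TZVP//B3LYP-D3(BJ)/def2-SVP in the gas phase.
B: About that height, the blind forecast of 27.0 kcal/mol for the barrier in electronic energy above the reactant at its lowest located minimum at ωB97M-V/def2-TZVP//B3LYP-D3(BJ)/def2-SVP in the gas phase came out 12.2 kcal/mol too low.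
A: The blind forecast of -14.0 kcal/mol for the reaction energy in electronic energy between the separate, relaxed molecules of the two sides at ωB97M-V/def2-TZVP//B3LYP-D3(BJ)/def2-SVP in the gas phase came out 5.9 kcal/mol too low.
B: Now change the kind of energy, beginning with zero-point energy.
A: There, going from electronic energy to electronic energy with zero-point energy at B3LYP-D3(BJ)/def2-SVP in the gas phase lowers the barrier, counted from the reactant at its lowest located minimum, by 1.4 kcal/mol.
B: And the enthalpy?
A: The enthalpy of activation is the difference in enthalpy between the saddle point and the reactant, with thermal terms added to the zero-point-corrected energy. For this step, going from electronic energy to enthalpy at B3LYP-D3(BJ)/def2-SVP in the gas phase lowers the barrier, counted from the reactant at its lowest located minimum, by 1.9 kcal/mol.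
B: The free energy next.
A: The harmonic treatment yields a 38.6 kcal/mol barrier in free energy (harmonic, 1 atm) above the reactant at its lowest located minimum at ωB97M-V/def2-TZVP//B3LYP-D3(BJ)/def2-SVP in the gas phase. With the low modes handled after Grimme one gets a 38.4 kcal/mol barrier in free energy (low modes after Grimme, 1 atm) above the reactant at its lowest located minimum at ωB97M-V/def2-TZVP//B3LYP-D3(BJ)/def2-SVP in the gas phase.
B: Does the standard state matter?
A: At the other standard state the result is a 38.6 kcal/mol barrier in free energy (harmonic, 1 M) above the reactant at its lowest located minimum at ωB97M-V/def2-TZVP//B3LYP-D3(BJ)/def2-SVP in the gas phase.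
B: Same geometries, other levels?
A: Side by side: keeping the structures of the saddle point and of the minima on both sides as B3LYP-D3(BJ)/def2-SVP gave them, the barrier in electronic energy above the reactant at its lowest located minimum in the gas phase is 35.1 kcal/mol at B3LYP-D3(BJ)/def2-SVP, 38.8 kcal/mol at M06-2X/def2-TZVP, 40.1 kcal/mol at ωB97X-D/6-311+G(d,p), 40.5 kcal/mol at ωB97X-D/def2-TZVP and 39.2 kcal/mol at ωB97M-V/def2-TZVP.
B: Lastly the medium.
A: For acetonitrile, going from the gas phase to the SMD (solvation model based on density) continuum model of acetonitrile at B3LYP-D3(BJ)/def2-SVP, in electronic energy, moves the barrier, counted from the reactant at its lowest located minimum, by 0.1 kcal/mol, which counts as about the same. For toluene, going from the gas phase to the SMD (solvation model based on density) continuum model of toluene at B3LYP-D3(BJ)/def2-SVP, in electronic energy, moves the barrier, counted from the reactant at its lowest located minimum, by 0.1 kcal/mol, which counts as about the same.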